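The forecaster could see the structures, the bonds that change, the level and the medium, and it could see no number of the calculation. The step as drawn is `C=[C:3]1C[CH:4]1/[CH:8]=[N:2]/C>>C=[C:3]1C[CH:4]=[CH:8][N:2]1C`. The reactant holds a three-membered ring in which C3 carries an exocyclic methylene group and C4 carries the imine carbon C8, while N2 bears a methyl group. The bond C4-C3 breaks, and the new bond C3-N2 closes a five-membered ring. C4-C8 rises to a double bond, and C8-N2 drops to a single bond.

The forecaster reasoned that this shift of C3 from C4 to N2 could not run well as a tight concerted process. It pictured a transition state with strong diradical or zwitterionic character. The forecaster mistakenly thought that a stretched C4-C3 bond should leave an allyl-type center at C3, conjugated with the exocyclic methylene group, but C3 is itself an alkene carbon and would be a vinyl-type center. The center at C4 should be of the azaallyl type, conjugated with the imine and sharing its density onto N2. From its mistaken picture of C3, the forecaster concluded that both ends of the breaking bond would be stabilized. It expected the barrier to stay under that of an unstabilized cyclopropane ring opening. The forecaster assumed that the breaking and forming bonds would be largely decoupled. C4-C3 should already be strongly stretched at the saddle point, and C3-N2 should still be long because N2 would have to swing around to reach C3. The forecaster judged that the transition state would be central, roughly midway between reactant and product.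

What follows is electronic energy at M06-2X/def2-TZVP on geometries from B3LYP-D3(BJ)/def2-SVP in the gas phase wherever nothing else is named, with each barrier counted from the minimum at the reactant end of the path. For the step as a whole the calculation has a -30.1 kcal/mol reaction energy in electronic energy between the minima at the two ends of the path at M06-2X/def2-TZVP//B3LYP-D3(BJ)/def2-SVP in the gas phase. The climb to the saddle point comes out as a 58.8 kcal/mol barrier in electronic energy above the minimum at the reactant end of the path at M06-2X/def2-TZVP//B3LYP-D3(BJ)/def2-SVP in the gas phase. The blind forecast of 36.0 kcal/mol for the barrier in electronic energy above the minimum at the reactant end of the path at M06-2X/def2-TZVP//B3LYP-D3(BJ)/def2-SVP in the gas phase lies 22.8 kcal/mol under the calculated value.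

The optimised saddle point has a single imaginary frequency of 548i cm-1. The breaking bond runs from C4-C3 at 1.48 Å at the reactant end of the path to C4-C3 at 2.07 Å at the transition state. The forecast of 2.20 Å for C4-C3 is 0.13 Å longer than the calculated value and counts as a hit. The forming bond comes with C3-N2 at 1.40 Å at the product end of the path and C3-N2 at 2.29 Å at the transition state. The forecast of 2.25 Å for C3-N2 is 0.04 Å shorter than the calculated value and counts as a hit. Of the stretching of the two forming and breaking bonds in the imaginary mode, C4-C3 makes up 60%.

The next question is how the bonding has moved. By bond order is meant the Wiberg bond order in the IAO basis, by charge the IAO charge, at B3LYP-D3(BJ)/def2-SVP. The saddle point carries a C3-N2 bond order of 0.30 at the transition state and a C4-C3 bond order of 0.44. The remaining pair of changing bonds shows a C4-C8 bond order of 1.32 and a C8-N2 bond order of 1.62. On C3 the calculation places a charge of 0.03 e on C3 at the reactant end of the path beside a charge of 0.14 e on C3 at the transition state. On C4 it places a charge of -0.16 e on C4 at the reactant end of the path beside a charge of -0.25 e on C4 at the transition state, and on N2 a charge of -0.27 e on N2 at the reactant end of the path beside a charge of -0.30 e on N2 at the transition state. Along the path the bonds change in one stage, and along the path C4-C3 changes before C3-N2. In terms of progress, C3-N2 has covered 25% of the way to its product bond order at the transition state, and C4-C3 has covered 55% of the way to its product bond order. At the transition state, C3-N2 is less advanced than C4-C3. The two forming and breaking bonds have made 40% of their change in bond order on average at the transition state. On the position of the saddle point along the path, the blind forecast that the transition state would be central does not hold: the saddle point is early.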